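`C=[CH:3]C.[H]/N=[C:4](/C)[N:1](N)N`

What happens to the bonds when these two molecules meet, and how far is the barrier of the step corrected?

The bonds change in a ring of four atoms at the saddle point, C3, C4, N1 and H3, and the reaction as drawn is `C=[CH:3]C.[H]/N=[C:4](/C)[N:1](N)N>>[H]/N=[C:4](/C)[C:3](=C)C.N[NH:1]N`. The steps classed with this one are steps that start from two molecules, taken from a public data set and computed anew; they share one pattern of bonds with it: a carbon-carbon bond forms, a hydrogen-nitrogen bond forms, a carbon-hydrogen bond breaks and a carbon-nitrogen bond breaks. Membership goes by the changing bonds and by which of them share an atom, not by what else the molecules bear; the largest member has 10 non-hydrogen atoms.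

Let us take the two molecules in turn. One is propene. Its central carbon, C3, carries H3, a methyl group and a double bond to a methylene end. In the other molecule a carbon, C4, carries a methyl group, a double bond to a nitrogen that bears one hydrogen, and a single bond to N1. N1 carries two amino groups and bears no hydrogen. Both reacting carbons therefore carry a methyl group. Each of the four named atoms takes part in two of the changing bonds. C3-H3 breaks and N1-H3 forms. N1-C4 breaks and C4-C3 forms. The new C4-C3 bond joins the two carbon frameworks in one product, `[H]/N=[C:4](/C)[C:3](=C)C`, where C3 now bears C4 in the position that held H3, and C4 bears C3 in the position that held N1. The new N1-H3 bond gives the second product, `N[NH:1]N`, a chain of three nitrogens with H3 on its central atom, N1.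

The two barriers are taken from the separated molecules; one level serves throughout, B3LYP-D3(BJ)/def2-SVP in the gas phase, for geometries and harmonic frequencies too; in this class two molecules meet at the saddle point. To the electronic barrier is added the change in zero-point energy, the energy that a molecule's vibrations keep even at absolute zero. This step has an electronic barrier of 73.8 kcal/mol; with zero-point energy it stands at 72.0 kcal/mol: a correction of -1.8 kcal/mol. Counted over 130 of the class's steps, the correction has a median of -1.6 kcal/mol; the middle four fifths reach from -2.6 kcal/mol to -0.4 kcal/mol; the step told here lies inside that range. On a further step of the class take 1.6 kcal/mol off the electronic barrier and keep a margin of 1.2 kcal/mol: that held in at least four of five counted steps. Applied here the rule yields 72.2 kcal/mol, the calculation 72.0 kcal/mol; that leaves 0.2 kcal/mol, which is inside the margin.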